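What happens, bond by bond, in the step `Cl[C:1]#[N+:2][N-:9]c1ccccc1.CO[C:3]#[C:6]C>>CO[c:3]1[c:1](Cl)[n:2][n:9](-c2ccccc2)[c:6]1C`, from the structures to the end of the path?

C1-C3 and N9-C6 have to form, and as drawn no bond has to break. C1 carries the chlorine and N9 the phenyl ring, with N2 between them. C3 carries the methoxy group and C6 the methyl group, and a triple bond joins these two carbons. As drawn, from left to right, this step is a 1,3-dipolar cycloaddition of a nitrile imine to an alkyne. Partner A is `Cl[C:1]#[N+:2][N-:9]c1ccccc1`, which bears C1, N2 and N9, and partner B is `C[C:6]#[C:3]OC`, which bears C3 and C6. C1 meets the carbon with the methoxy group, and N9 meets the carbon with the methyl group. The product is a five-membered ring with two neighbouring nitrogens, and the chlorine, methoxy, methyl and phenyl groups stay on it.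

How far have the two new bonds come at the transition state, which partner gives electrons, what does it cost to bend each partner, how high is the barrier, and where does the step end?

The reacting atoms stand in a ring of five atoms at the saddle point, with lengths of 2.32 Å for C1-C3 and 2.73 Å for N9-C6 at the transition state. For comparison, the closed ring has C1-C3 at 1.42 Å at the product end of the path and N9-C6 at 1.38 Å. How much bonding does that geometry carry? By bond order is meant the Wiberg bond order in the IAO basis, by charge the IAO charge, at B3LYP-D3(BJ)/def2-SVP. The two new bonds show a bond order of 0.19 for C1-C3 at the transition state and a bond order of 0.11 for N9-C6. Inside the partners, the bonds that link the reacting atoms show a bond order of 2.02 for C1-N2, a bond order of 2.51 for C3-C6 and a bond order of 1.42 for N2-N9. The two forming bonds have made 12% of their change in bond order on average. The calculation also finds a synchronicity of 0.75 at the transition state. This is an early transition state.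

Which partner gives electrons? Charge on the two partners stands at a net charge of 0.01 e on partner A at the transition state and a net charge of -0.01 e on partner B at the transition state.

How high is the barrier? Energies are given in electronic energy at ωB97X-D/def2-SVP//B3LYP-D3(BJ)/def2-SVP in the gas phase, unless something else is named, and a barrier is counted from the separated molecules. The calculation arrives at a barrier in electronic energy above the separated molecules at ωB97X-D/def2-SVP//B3LYP-D3(BJ)/def2-SVP in the gas phase that comes to 5.7 kcal/mol.

What does it cost to bend each partner into shape? The electronic distortion energy of partner B at B3LYP-D3(BJ)/def2-SVP in the gas phase, 5.3 kcal/mol, is smaller than that of partner A, 6.6 kcal/mol. And what comes back from the contact between the two? The 6.6 kcal/mol of electronic energy to distort partner A, the 5.3 kcal/mol of electronic energy to distort partner B and the electronic interaction energy of -9.4 kcal/mol between them add up to the barrier of 2.5 kcal/mol in electronic energy above the separated molecules at B3LYP-D3(BJ)/def2-SVP in the gas phase.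

Where does the step end? The path closes with a reaction energy in electronic energy between the separate, relaxed molecules of the two sides at ωB97X-D/def2-SVP//B3LYP-D3(BJ)/def2-SVP in the gas phase that comes to -124.4 kcal/mol. With the geometries unchanged, a better level, ωB97M-V/def2-TZVP, gives this step a reaction energy of -119.0 kcal/mol.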